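How does a hydroperoxy group get from one carbon to another when only a single nitrogen stands between the two?

The reactant is `C=[C:7]=[N:9][CH:6](C)[O:1]O`. C6 carries a methyl group, a hydrogen, the nitrogen N9 and the oxygen O1, and O1 in turn holds the hydroxyl end of the hydroperoxy group. N9 is doubly bonded to C7, and C7 is doubly bonded to a terminal methylene carbon, so C7 sits in the middle of two cumulated double bonds. The product is `C=[C:7](/[N:9]=[CH:6]\C)[O:1]O`. There O1 is attached to C7, the terminal methylene double bond is kept, and the double bond to nitrogen is now drawn on the C6 side.

Reading the two drawings side by side gives four changes. C6-O1 breaks. C7-O1 forms. C6-N9 rises to a double bond. C7-N9 drops to a single bond. The oxygen-oxygen bond and the methyl group are drawn the same on both sides. The four reacting atoms, O1, C6, N9 and C7, make a ring of four at the saddle point, with the oxygen held between the two carbons.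

That leaves several questions. How far from each carbon does O1 stand at the saddle point? How much bonding does it keep to either of them? Has the nitrogen shifted its double bond? What does all this cost?

On distances, the calculation gives this result: C7-O1 at the transition state, 1.85 Å, is shorter than C6-O1, 1.89 Å.

For the bonding a definition is needed: by bond order is meant the Wiberg bond order in the IAO basis, by charge the IAO charge, at B3LYP-D3(BJ)/def2-SVP on the data set's geometries. At the saddle point the calculation finds a C6-O1 bond order of 0.48 at the transition state and a C7-O1 bond order of 0.46. On how far each has come: C6-O1 has made 50% of its change in bond order, and C7-O1 has made 45% of its change in bond order. For the pair, the two forming and breaking bonds have made 47% of their change in bond order on average. On the nitrogen side the calculation gives a C6-N9 bond order of 1.29 and a C7-N9 bond order of 1.52.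

Does the oxygen carry charge while it sits between the carbons? The calculation puts O1 with a charge of -0.27 e, flanked by C6 with a charge of 0.20 e and C7 with a charge of 0.30 e.

Which side does the saddle point look like? By the calculation, the transition state is central.

Now the energies, and a word on conventions: unless something else is named, an energy here is an electronic energy at B3LYP-D3/TZVP in the gas phase, and a barrier is counted from the reactant as the data set optimised it on its own. Bond orders and charges are ours, at B3LYP-D3(BJ)/def2-SVP on the geometries of the RGD1 data set; the energies are that set's own, at B3LYP-D3/TZVP; the set assigned the saddle point to this reaction with a trained classifier, and it reports no path followed from it at a DFT level. The data set lists this step in the opposite direction: the side told here as the reactant is the one that it lists as the product, and the barrier told here is counted from the data set's own energies of the saddle point and of that side.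

How high is the climb for this four-membered shift? The calculation gives a barrier in electronic energy at B3LYP-D3/TZVP in the gas phase (above the reactant as the data set optimised it on its own) that comes to 47.5 kcal/mol. How do the two sides compare? Between them the calculation finds a reaction energy of -5.1 kcal/mol in electronic energy at B3LYP-D3/TZVP in the gas phase (between the molecules of the two sides, each as the data set optimised it on its own). For the way back, the calculation gives a reverse barrier of 52.6 kcal/mol in electronic energy at B3LYP-D3/TZVP in the gas phase (above the product as the data set optimised it on its own).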